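The question asks which bonds change between the two sides of this step and what the calculation gives for the step as a whole. In `C[C:7]#[N+:3][CH2-:2].CC[C:4]#[C:8]C(=O)OC>>CC[C:4]1=[C:8](C(=O)OC)[C:7](C)=[N:3][CH2:2]1`, a methyl group stands on C7 of the left-hand molecule and two hydrogens stand on C2 of that molecule, while an ethyl group stands on C4 of the right-hand molecule and a methyl ester group stands on C8. As drawn, from left to right, this step is a 1,3-dipolar cycloaddition of a nitrile ylide to an alkyne.

The ylide links C2, N3 and C7 in a chain, with a formal negative charge on C2 and a formal positive charge on N3, and its nitrogen and C7 share a triple bond in the drawing. The alkyne has its triple bond between C4 and C8, and the two ends of that bond carry different groups. On the product side stands a single neutral molecule that holds a five-membered ring. Two bonds are new. C7-C8 forms, joining the carbon end of the ylide to the alkyne carbon that bears the ester group. C2-C4 forms, joining the methylene end of the ylide to the alkyne carbon that bears the ethyl group. C8-C4 is drawn triple in the alkyne and double in the product. The carbon-nitrogen triple bond of the ylide is drawn double in the product, and the formal charges on C2 and N3 are gone. No bond breaks as drawn.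

Throughout this class two molecules become one; the two reaction energies told here are taken between the separate, relaxed molecules of the two sides, as the product side's energy less the reactant side's; the geometries, the harmonic frequencies and the energies all come from one level, B3LYP-D3(BJ)/def2-SVP in the gas phase; each species counts as an ideal gas at 1 atm, 298.15 K. In electronic energy the reaction energy is -98.1 kcal/mol, in free energy -76.6 kcal/mol: this step's correction comes to +21.5 kcal/mol. By itself the entropy term is +17.6 kcal/mol: of two molecules' translation and rotation only one molecule's is left in the product; zero-point energy and thermal enthalpy make up the other +3.9 kcal/mol of the correction. Over 22,021 computed steps of every class in which two molecules become one (up to 28 non-hydrogen atoms), the median correction is +18.1 kcal/mol, four in five from +16.1 kcal/mol to +19.7 kcal/mol; for a step whose class is not counted, that gives: electronic reaction energy plus 18.1 kcal/mol, margin 2.0 kcal/mol. That margin comes from the classes counted, most of them cycloadditions, and does not hold for every class: many steps that join two molecules add only about 15 kcal/mol. +19.5 kcal/mol is the median correction of 296 counted steps of this one class; four in five of them lie from +18.7 kcal/mol to +20.5 kcal/mol; this step's own correction lies over that range. The class's rule gives a further step's reaction energy in free energy as its electronic reaction energy plus 19.5 kcal/mol, give or take 1.0 kcal/mol (how far that range reaches from its median); the two margins come from how far the corrections scatter; the error of the level itself is in neither. Here the rule by the count of molecules yields -80.0 kcal/mol and the calculation -76.6 kcal/mol: a gap of 3.4 kcal/mol, outside that rule's margin of 2.0 kcal/mol. The class's rule yields -98.1 kcal/mol plus 19.5 kcal/mol, that is -78.6 kcal/mol, and leaves 2.0 kcal/mol to the computed -76.6 kcal/mol: outside the class's margin of 1.0 kcal/mol; on this step the class's rule is the closer of the two.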